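Start with what you can read off the drawing: `CS(=O)(=O)[N:5]=[N+:8]=[N-:9].CO[C:1]#[C:2]C>>CO[c:1]1[n:9][n:8][n:5](S(C)(=O)=O)[c:2]1C`. What sits on the reacting atoms? On the left, N5 carries the sulfonyl group with its methyl, and N9 is the open end of the azide chain, with N8 between them. On the right, C1 carries the methoxy group and C2 carries a methyl group. Now pair the ends: N5-C2 forms and N9-C1 forms. Two bonds form, and the product is a ring of five atoms, with the sulfonyl group still on nitrogen and the methoxy and methyl groups still on carbon.

As drawn, from left to right, this step is a 1,3-dipolar cycloaddition of an azide to an alkyne.

So what do you want to know? How high is the barrier? From which point do you count it? What happens to that number when you change the method, and what happens when you surround the molecules with a continuum?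

Before any number, you need a convention: unless the sentence names something else, read every energy as electronic energy at ωB97M-V/def2-TZVP on geometries from B3LYP-D3(BJ)/def2-SVP in the gas phase and every barrier as measured from the separated molecules. For this step the calculation finds a barrier that comes to 22.0 kcal/mol in electronic energy above the separated molecules at ωB97M-V/def2-TZVP//B3LYP-D3(BJ)/def2-SVP in the gas phase.

Where else can you start counting? The two partners also form a complex, and that minimum is a starting point of its own. Count from there and you get a barrier that comes to 28.4 kcal/mol in electronic energy above the complex of the two partners at ωB97M-V/def2-TZVP//B3LYP-D3(BJ)/def2-SVP in the gas phase. Counted from the complex of the two partners the barrier in electronic energy at B3LYP-D3(BJ)/def2-SVP in the gas phase is 10.0 kcal/mol higher than counted from the separated molecules. The depth of the complex is no sharp number here: in a double-zeta basis close partners borrow each other's basis functions, and that lowers both the complex and the transition state by a few kcal/mol against the separated molecules.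

Now change the method and leave the structures alone. With the saddle point and the minima on both sides kept as optimised at B3LYP-D3(BJ)/def2-SVP, the barrier in electronic energy above the separated molecules in the gas phase comes to 14.9 kcal/mol at B3LYP-D3(BJ)/def2-SVP, 20.2 kcal/mol at M06-2X/6-31G(d), 25.3 kcal/mol at M06-2X/def2-TZVP, 24.2 kcal/mol at ωB97X-D/def2-TZVP and 22.0 kcal/mol at ωB97M-V/def2-TZVP. What does each change amount to against the geometry's own level? Take them one at a time. From B3LYP-D3(BJ)/def2-SVP to M06-2X/6-31G(d)//B3LYP-D3(BJ)/def2-SVP the barrier, counted from the separated molecules, rises by 5.3 kcal/mol; both barriers are in electronic energy in the gas phase. Next, from B3LYP-D3(BJ)/def2-SVP to M06-2X/def2-TZVP//B3LYP-D3(BJ)/def2-SVP the barrier, counted from the separated molecules, rises by 10.4 kcal/mol; both barriers are in electronic energy in the gas phase. For the remaining comparison, from B3LYP-D3(BJ)/def2-SVP to ωB97X-D/def2-TZVP//B3LYP-D3(BJ)/def2-SVP the barrier, counted from the separated molecules, rises by 9.3 kcal/mol; both barriers are in electronic energy in the gas phase.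

And the continuum? Four settings are on hand. Going from the gas phase to a conductor-like polarizable continuum model of toluene at B3LYP-D3(BJ)/def2-SVP, in electronic energy, raises the barrier, counted from the separated molecules, by 1.7 kcal/mol. With the second model, going from the gas phase to the SMD (solvation model based on density) continuum model of toluene at B3LYP-D3(BJ)/def2-SVP, in electronic energy, moves the barrier, counted from the separated molecules, by 0.3 kcal/mol: the two values count as about the same. Now change the solvent: going from the gas phase to a conductor-like polarizable continuum model of acetonitrile at B3LYP-D3(BJ)/def2-SVP, in electronic energy, raises the barrier, counted from the separated molecules, by 3.0 kcal/mol. Beside that, going from the gas phase to the SMD (solvation model based on density) continuum model of acetonitrile at B3LYP-D3(BJ)/def2-SVP, in electronic energy, raises the barrier, counted from the separated molecules, by 1.8 kcal/mol.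

Where does the step lead? You arrive at the ring, `COc1nnn(S(C)(=O)=O)c1C`. The path shows a reaction energy of -66.2 kcal/mol in electronic energy between the minima at the two ends of the path at B3LYP-D3(BJ)/def2-SVP in the gas phase. It also shows a reaction energy of -68.1 kcal/mol in electronic energy between the minima at the two ends of the path at ωB97M-V/def2-TZVP//B3LYP-D3(BJ)/def2-SVP in the gas phase.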